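What has to be made and broken in `C[C@@H:3]([CH:9]=[CH2:6])[O:8][C:4](C(Cl)(Cl)Cl)=[NH:1]>>C/[CH:3]=[CH:9]\[CH2:6][NH:1][C:4](C(Cl)(Cl)Cl)=[O:8]`, and how high is the barrier of this step?

Let us take it bond by bond. N1-C6 has to be made and O8-C3 has to be broken, and these are the two bonds that form or break outright. As drawn, from left to right, this step is a [3,3]-sigmatropic rearrangement of an allylic imidate to an amide (the Overman type).

Now look at the reactant, an open chain with no ring. C4 is the imidate carbon: it carries a trichloromethyl group, a double bond to N1 and a single bond to O8. N1 bears one hydrogen and nothing else. O8 links C4 to C3. C3 is a stereocentre as drawn, and it carries a methyl group, one hydrogen, O8 and C9. C9 bears one hydrogen and is double-bonded to C6, the methylene end of the vinyl group. So the two ends that have to meet are N1 and C6, and the chain between them runs N1, C4, O8, C3, C9, C6. At the saddle point these reacting atoms form a ring of six atoms, a chair.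

Four other bonds change order. C4-O8 rises to a double bond and N1-C4 drops to a single bond. C3-C9 rises to a double bond and C9-C6 drops to a single bond.

The product is an amide with a new carbonyl group at C4, which keeps its trichloromethyl group, and N1 now bears C6 and its hydrogen. The new double bond is drawn with the methyl group on C3 and C6 on C9 on the same side, and C3 is no longer a stereocentre.

Electronic energies in the gas phase, barriers from the reactant at its lowest located minimum; both levels on geometries from B3LYP-D3(BJ)/def2-SVP. The barrier of this step: 31.0 kcal/mol at B3LYP-D3(BJ)/def2-SVP; 37.4 kcal/mol at ωB97M-V/def2-TZVP; the move, +6.4 kcal/mol. Among the 85 steps of its class computed alike the median move is +5.4 kcal/mol; between +4.3 kcal/mol and +6.4 kcal/mol lie eight of ten: this step lies at the upper edge of that span. What to allow for on a next step of this class computed alike: 1.1 kcal/mol around the barrier at B3LYP-D3(BJ)/def2-SVP with the class's median added, as in eight of ten or more of these steps. Tried on this step: 36.4 kcal/mol expected, 37.4 kcal/mol found at ωB97M-V/def2-TZVP: off by 1.0 kcal/mol, inside the allowance.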